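A: Here is the step as drawn: `[C@@H]1(NCc2c[nH:8][c:1](cc2)=[O:2])[C@H](NC(c2ccc(cc2)F)=O)CCCC1.C[OH:6]>>c1cc(C(=O)N[C@H]2[C@@H](NCc3cc[c:1]([n:8]c3)[OH:2])CCCC2)ccc1F.C[OH:6]`. The substrate has a six-membered ring in which C1 carries O2 by a double bond and N8 carries H8. The rest of the substrate, a cyclohexane ring with an amide group and a fluorophenyl group, bears none of the changing bonds. Methanol brings O6 with H6.

B: What differs between the two sides?

A: O2-H6 and H8-O6 form, while N8-H8 and H6-O6 break. In the product O2 bears the former H6, N8 bears no hydrogen, and O6 bears the former H8.

As drawn, the step is a proton shift from a nitrogen to the oxygen of the carbonyl group beside it, with methanol carrying the proton.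

B: What would someone reason from the structures alone?

A: The forecaster had the structures, the bonds that change, the method and the questions, but no number. The forecaster reasoned that methanol would bridge N8 and O2. It reasoned that a direct shift without the relay would be very costly. It thought that the step should be concerted, since a separated ion pair would be very unfavourable in the gas phase.

B: And the height of the barrier?

A: The forecaster expected the barrier to pay for a compressed and charge-separated arrangement.

B: What about the geometry?

A: The forecaster judged O2 to be the strongly basic site. H6 should therefore lie toward O2, with H6-O6 stretched. The forecaster reasoned that O6 would pull strongly on H8 as it lost H6. H8 should sit between N8 and O6, slightly nearer O6. The forecaster pictured methanol staying near its neutral state.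

B: Now the calculation. How high is the step?

A: OrbMol v2 (a neural network potential) gave both energies and geometries. The potential aims to copy ωB97M-V/def2-TZVPD. A small network taught on like steps at the potential's target DFT level corrected each electronic energy. Energies are gas-phase electronic energy, counted from the complex of both partners. This step has an activation barrier of 14.8 kcal/mol. The blind forecast of 15.0 kcal/mol for the barrier came out 0.2 kcal/mol too high. The barrier is counted from one arrangement and conformer of the partners, and a lower one may exist.

B: How do the two sides compare?

A: Between them lies a 0.8 kcal/mol reaction energy between the two end minima, where the products lie together as one complex.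

B: Now the bonds themselves. What do the two sides show?

A: The bonds that break measure N8-H8 at 1.02 Å at the path's reactant end and H6-O6 at 0.98 Å in the path's first minimum. The bonds that form measure O2-H6 at 0.98 Å at the path's end and H8-O6 at 0.98 Å in the path's last minimum.

B: What does the transition state look like?

A: Bond orders are Wiberg values, computed with GFN2-xTB. On the ring side stand O2-H6 with a bond order of 0.48 at the saddle, N8-H8 with a bond order of 0.51 and C1-O2 with a bond order of 1.30. At O6 come H8-O6 with a bond order of 0.37 and H6-O6 with a bond order of 0.36.

B: And the lengths on the ring side?

A: The saddle point shows O2-H6 at 1.17 Å in the transition structure and N8-H8 at 1.22 Å in the transition structure.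

B: And at O6?

A: There the computation returns H8-O6 at 1.29 Å in the transition structure. The forecast of 1.20 Å for H8-O6 proved 0.09 Å too short.

B: What of the other bond at O6?

A: The computed structure shows an H6-O6 distance of 1.28 Å at the saddle point. The guess of 1.28 Å for H6-O6 came out right to the printed digit. Zero-point energy is not part of the electronic energies, and a hydrogen moves in this step.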